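Two bonds to make and none to break outright in `C/[N+:3]([O-:1])=[CH:2]/C1CC1.C[C:9]#[C:5]CO>>C[N:3]1[O:1][C:9](C)=[C:5](CO)[C@@H:2]1C1CC1`: C2-C5 forms and O1-C9 forms, each joining an end of the nitrone to an end of the alkyne. The nitrone is built around N3, which has a formal positive charge, a methyl group, a single bond to O1 and a double bond to C2. O1 has the formal negative charge. C2 bears one hydrogen and a cyclopropyl group. The alkyne is an open chain with its triple bond between C5 and C9: C9 bears a methyl group, and C5 bears a hydroxymethyl group, the alcohol end of the molecule. C2-N3 drops to a single bond and C5-C9 drops to a double bond. The product carries a new five-membered ring and no formal charges. In it O1 sits between N3 and C9, C2 is a stereocentre as drawn, and C5 and C9 are the ends of the ring's double bond. The numbers of 57 reactions of our own computing, each, as drawn, a 1,3-dipolar cycloaddition of a nitrone to an alkyne, stand together on a card (a summary in numbers, counted over reactions of one class) of this reaction's class; without exception they pair a nitrone with a disubstituted alkyne. All energies here are electronic, at ωB97M-V/def2-TZVP//B3LYP-D3(BJ)/def2-SVP in the gas phase, and a barrier is measured from the separated molecules. The card's barriers: median 12.0 kcal/mol; eight in ten from 6.5 kcal/mol to 14.5 kcal/mol. The card's test on itself: each member is left out in turn and given the median of the others; the mean absolute error is 2.3 kcal/mol, and 61% of the estimates lie within two kcal/mol. Made without this reaction, the estimate is 11.9 kcal/mol. 13.3 kcal/mol is the barrier from this reaction's own calculation. Held against the range that eight in ten of the card's barriers fill, this barrier lies inside it. Estimate and calculation lie 1.4 kcal/mol apart, the estimate too low; on the mean the card errs by 2.3 kcal/mol, so this miss is the smaller. At the saddle point, for C2-C5 eight of ten of the card's reactions have 2.07 Å to 2.28 Å, the card estimates 2.20 Å, and the calculation gives 2.22 Å; for O1-C9 eight of ten of the card's reactions have 2.02 Å to 2.32 Å, the card estimates 2.12 Å, and the calculation gives 2.11 Å.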